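Before anything is claimed, look at what sits on the reacting atoms in `C1[C@@H](n2cnc3c2nc(N)nc3Cl)C[C@@H]2[C@H]1C[CH:8]O2.[CH:5](=[CH2:9])C(=O)OC>>Clc1c2ncn([C@H]3C[C@@H]4[C@H](C3)C[C@H:8](O4)[CH2:9][CH:5]C(OC)=O)c2nc(N)n1`. C8 is drawn as a radical carbon that bears one hydrogen and is bonded to the ring oxygen. C5 bears the ester group, and C9 is the methylene end of the alkene. The drawing shows an attack of a carbon radical on an alkene that bears an acceptor group. What must change? C8-C9 forms, and C9-C5 becomes a single bond.

What can be argued from the drawing alone? The forecaster reasoned that the ring oxygen would make C8 strongly nucleophilic and that the ester group would put the largest acceptor coefficient at C9. It expected a clearly exothermic step, and it reasoned that this would mean an early transition state with a long forming bond. Several costs should raise the barrier slightly. The forecaster expected C8 to give up some stabilisation and to pyramidalise. It argued that some attraction between the partners would be lost at the reactive geometry. From these points the forecaster inferred one value for the barrier and one for the C8-C9 distance.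

None of that is evidence yet. How long is the forming bond at the transition state? The optimised structure shows C8-C9 measuring 2.34 Å in the transition state. The guess of 2.32 Å for C8-C9 was 0.02 Å too short. And the alkene bond? For it the computation finds C9-C5 at 1.33 Å at the reactant end, a C9-C5 distance of 1.35 Å at the saddle point and a C9-C5 distance of 1.48 Å at the path's product end. The new bond in the product shows C8-C9 at 1.55 Å at the end of the path.

What does the step cost in energy? Both geometries and energies are those of a neural network potential named OrbMol v2. Values are gas-phase electronic energy, measured from the partners' complex. The computation yields a 1.9 kcal/mol barrier. The blind guess of 6.5 kcal/mol for the barrier turned out 4.6 kcal/mol too high. Where does the step finish? Its balance is a -23.7 kcal/mol reaction energy from one end of the path to the other. The start is one located arrangement of the partners, in one conformer, which need not be the lowest. The potential approximates ωB97M-V with def2-TZVPD.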